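What happens, bond by bond, when this nitrile sulfide meets this nitrile, and how high is the barrier?

Start with the drawing, and with what stands on the reacting atoms: `O=C(C(F)(F)F)[C:7]#[N+:3][S-:2].c1coc([C:1]#[N:9])n1>>O=C(C(F)(F)F)[c:7]1[n:3][s:2][c:1](-c2ncco2)[n:9]1`.

As drawn, from left to right, this step is a 1,3-dipolar cycloaddition of a nitrile sulfide to a nitrile.

The nitrile sulfide offers a chain of three reacting atoms: C7, N3 and S2. C7 carries a carbonyl group, and the carbon of that carbonyl carries a trifluoromethyl group, so the one substituent on C7 is a trifluoroacetyl group. C7 is joined to N3 by a triple bond. N3 bears a formal positive charge and S2 a formal negative charge. S2 is the end of the chain and is bonded to N3 alone.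

The nitrile offers two reacting atoms, C1 and N9, joined by a triple bond. N9 is the end of that group and bears no substituent. C1 is attached to a five-membered oxazole ring, at the ring carbon that lies between the ring nitrogen and the ring oxygen. That ring is drawn unchanged on both sides of the arrow.

Now the changes. Two bonds form. C7-N9 is a new bond from the carbon end of the nitrile sulfide to the nitrogen of the nitrile. S2-C1 is a new bond from the sulfur end to the nitrile carbon. Nothing breaks as drawn: N3 remains bonded to C7 and to S2, and C1 remains bonded to N9. The triple bonds C7-N3 and N9-C1 each give up order and end as bonds of the new ring.

The product `O=C([c:7]1[n:3][s:2][c:1](-c2ncco2)[n:9]1)C(F)(F)F` holds a new five-membered ring of C7, N3, S2, C1 and N9, and its formal charges are gone. C7 now bears the trifluoroacetyl group and C1 the oxazole ring.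

Counted from the separated molecules; in this class two molecules meet at the saddle point; all at B3LYP-D3(BJ)/def2-SVP, geometries and harmonic frequencies too, as ideal gases at 298.15 K and 1 atm each. Added here are the changes in zero-point energy and thermal enthalpy and the entropy term, which is minus the temperature times the change in entropy. 2.6 kcal/mol in electronic energy, 16.6 kcal/mol in free energy: a correction of +14.0 kcal/mol. Two molecules become one unit at the saddle point, so free motion turns into vibration: the entropy term alone comes to +13.7 kcal/mol. In the 30 reactions counted for this class the median correction is +12.6 kcal/mol, four in five from +11.7 kcal/mol to +13.9 kcal/mol; here it lies over that range. Among these reactions a correction of +12.6 kcal/mol brought the electronic barrier to the one in free energy, within a margin of 1.3 kcal/mol, in at least four cases in five. Here: 2.6 kcal/mol plus 12.6 kcal/mol makes 15.2 kcal/mol, against 16.6 kcal/mol computed: 1.4 kcal/mol apart, outside the margin.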